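In the reactant `C[C:9]([CH3:5])=[CH:4][N-:3][N+:1]#[C:7]c1cc(F)cc(F)c1`, the nitrile carbon C7 carries a difluorophenyl ring with each fluorine atom meta to C7, and the far vinyl carbon C9 carries two methyl groups, of which the one labelled C5 holds H5. C4, the vinyl carbon next to the dipole, bears one hydrogen and is bonded to N3, which has the formal negative charge, while N1, between N3 and C7, has the formal positive charge. C7 bears no hydrogen as drawn, and its two neighbours are N1 and the ipso carbon of the ring. The product drawn for this step is `C[C:9](=[CH2:5])/[CH:4]=[N:3]\[N:1]=[CH:7]\c1cc(F)cc(F)c1`.

As drawn, from left to right, this step is a [1,6] shift of hydrogen from a methyl group, cis to the dipole on the far carbon of the vinyl group, to the nitrile carbon of an N-vinyl nitrile imine, giving an azine. This shift is one of two rival steps of this nitrile imine, and this calculation does not show it to beat the other, ring closure to a 4H-pyrazole.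

The H5-C5 bond breaks and the H5-C7 bond forms, and these two carbons stand at the two ends of the chain C5, C9, C4, N3, N1, C7. C5-C9 rises to a double bond, and C5 becomes a methylene end. C9-C4 drops to a single bond, and C4-N3 rises to a double bond. N3 and N1 are neutral in the product, and the two formal charges of the reactant are gone. N1-C7, drawn triple in the reactant, is drawn double in the product, where C7 bears the former H5 beside the ring.

Both barriers are electronic energies in the gas phase, counted from the reactant at its lowest located minimum, on geometries from B3LYP-D3(BJ)/def2-SVP. The barrier of this step: 25.2 kcal/mol at B3LYP-D3(BJ)/def2-SVP; 25.6 kcal/mol at B3LYP-D3(BJ)/def2-TZVP; the move, +0.4 kcal/mol. The median move among 99 steps of its class computed alike is +0.5 kcal/mol; eight of ten moves range from +0.3 kcal/mol to +1.0 kcal/mol: this step lies inside that span. Little comes from the class's median move, +0.5 kcal/mol, so look to the allowance; for a next step of this class computed alike, add the class's median to its barrier at B3LYP-D3(BJ)/def2-SVP and allow 0.5 kcal/mol either way for the barrier at B3LYP-D3(BJ)/def2-TZVP: for eight of ten or more of the counted steps the allowance was enough. With no median added, this step's two barriers, 25.2 kcal/mol and 25.6 kcal/mol, are 0.4 kcal/mol apart; after the median is added the sum, 25.7 kcal/mol, stands 0.1 kcal/mol away, within the allowance. This step is itself among the 99 steps counted.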